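Which groups sit on or next to the reacting atoms in `C[C@@:2]1(c2cccc(C#N)c2)[CH:1]=[CH:3][CH2:7]1>>C/[C:2](c1cccc(C#N)c1)=[CH:1]/[CH:3]=[CH2:7]`? C2 carries a methyl group and a phenyl ring, and that phenyl ring bears a cyano group meta to its point of attachment. C7 is a methylene carbon with two hydrogens and no other group. C1 and C3 each carry one hydrogen. C1 stands next to the substituted carbon C2, and C3 stands next to the methylene carbon C7.

What is each molecule? The reactant `C[C@@:2]1(c2cccc(C#N)c2)[CH:1]=[CH:3][CH2:7]1` holds a four-membered ring of carbon atoms, running C2, C1, C3, C7 and back to C2, with its one double bond between C1 and C3. C2 is a stereocentre, drawn with a defined configuration. Its four neighbours are the methyl carbon, the phenyl ring, C1 and C7. The product `[CH2:7]=[CH:3]/[CH:1]=[C:2](/C)c1cccc(C#N)c1` is an open chain of the same four carbons, a diene with a methylene end at C7 and with the methyl group and the phenyl ring both on C2 at its other end.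

As drawn, from left to right, this step is an electrocyclic ring opening of a cyclobutene.

Which bonds change between these two structures? C2-C7 breaks, and the ring is open at that point. C2-C1 rises to a double bond. C3-C7 rises to a double bond. C1-C3 drops to a single bond. The drawing joins no new pair of atoms: the chain C2, C1, C3, C7 keeps its sequence, and its double bonds change places.

What stays as it was? The methyl group stays on C2, and so does the phenyl ring, with the cyano group in its place on that ring. C2 itself goes from a saturated ring carbon to an alkene carbon, and it is no longer a stereocentre in the product. C7 goes from a ring methylene to the methylene end of the diene.

One question remains for this step. A path was followed in the calculation from the saddle point down to both ends, reactant and diene, and where along that path does the saddle point stand?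

How far a bond has come means the share that it has made of its change in Wiberg bond order between the path's two ends; energies are electronic, at B3LYP-D3(BJ)/def2-SVP, in the gas phase, counted from the minimum at the reactant end of the path. 32.7 kcal/mol up to the saddle point, -11.3 kcal/mol from end to end of the path. The saddle point in numbers: C2-C7 2.19 Å (bond order 0.55). There the breaking bond has come 47% of its way; in its class, 210 steps computed alike, the median is 45% and eight of ten lie between 41% and 49%: this step lies inside that span. Up to a reaction energy of -9.5 kcal/mol, their median, these steps make up the more downhill half, with saddle points at a median of 46%; the other half at 43%: 3 points apart, the more downhill half the further along, but step by step no tie bears it out (a correlation of +0.08 between reaction energy and progress): in this class the two halves do not part clearly; this step is of the more downhill half. The 87 classes computed alike, cut in three by their median reaction energies: in the most downhill third (-107.9 kcal/mol to -31.5 kcal/mol) the classes' saddle points lie at a median of 27%, in the middle third at 39%, in the third at the uphill end (-9.5 kcal/mol to +39.7 kcal/mol) at 51%; this step's class, at -9.5 kcal/mol, is of the last third; for related steps textbooks know this direction, the more downhill the earlier the saddle point, as the Hammond postulate; inside this step's own class, as said, the halves do not show it. Eight of ten or more of the steps of this step's class keep within 4 points of its median; allow for as much on a next step of the class.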